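A cyano group sits on one carbon of the reacting double bond, and a methyl group sits next to the reacting carbons of the other partner: `N#C[CH:8]=[CH2:1].C[CH2:2][CH3:7]>>C[CH:2]=[CH2:7].N#C[CH2:8][CH3:1]`. What changes in this step is this: two carbon-hydrogen bonds form, two carbon-hydrogen bonds break, a carbon-carbon single bond becomes a double bond and a carbon-carbon double bond becomes a single bond; the class of this step holds steps that start from two molecules, taken from a public data set and computed anew, that share one pattern of such changes with it. In the steps of one class the same bonds change and the same ones share an atom; the members have at most 10 non-hydrogen atoms. One partner is acrylonitrile, `[CH2:1]=[CH:8]C#N`. Its C8 carries the cyano group and one hydrogen, and its C1 is the methylene end of the double bond, with two hydrogens. The other partner is propane, `C[CH2:2][CH3:7]`. Its C2 is the central carbon, a methylene that carries the outer methyl group, H2 and one further hydrogen. Its C7 is an end carbon, a methyl carbon that holds H7 and two further hydrogens. Propane gives up one hydrogen from each of these two neighbouring carbons, and each carbon of the acrylonitrile double bond takes one. The C2-H2 bond breaks and the new H2-C8 bond forms; the C7-H7 bond breaks and the new H7-C1 bond forms, all in the same step. At the saddle point, C2, H2, C8, C1, H7 and C7 form a ring of six atoms. The products are propene, `[CH2:7]=[CH:2]C`, whose new double bond joins C2 and C7, and propanenitrile, `[CH3:1][CH2:8]C#N`, where C8 now bears two hydrogens beside the cyano group and C1 bears three. Measured from the separated molecules, the two barriers share one level, B3LYP-D3(BJ)/def2-SVP in the gas phase, which also gave geometries and harmonic frequencies; in this class two molecules meet at the saddle point. No vibration is ever at rest; what all of them keep at absolute zero is the zero-point energy, and its change enters the barrier. A correction of -2.9 kcal/mol leads from this step's barrier of 39.3 kcal/mol in electronic energy to 36.4 kcal/mol with zero-point energy. 74 of this class's steps give a median correction of -3.3 kcal/mol; their middle four fifths span -4.0 kcal/mol to -2.7 kcal/mol; the step told here lies inside that range. An estimate for a further step of the class: its electronic barrier with 3.3 kcal/mol taken off, give or take 0.7 kcal/mol; at least four counted steps in five bear that out. For this step the median correction gives 36.0 kcal/mol, the computed barrier 36.4 kcal/mol: a gap of 0.4 kcal/mol, inside the margin. This step's electronic barrier is better taken from ωB97M-V/def2-TZVP, which on the same geometries gives 47.7 kcal/mol.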